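`[cH:7]1[cH:6][n:5][n:11][cH:4][n:10]1.C/[CH:3]=[CH:8]/[N+](=O)[O-]>>C[C@@H:3]1[C@H:6]2[CH:7]=[N:10][C@H:4]([N:11]=[N:5]2)[C@H:8]1[N+](=O)[O-]`

`[cH:7]1[cH:6][n:5][n:11][cH:4][n:10]1.CC/[CH:8]=[CH:3]/C>>CC[C@@H:8]1[C@H:4]2[N:11]=[N:5][C@H:6]([CH:7]=[N:10]2)[C@H:3]1C`

The two reactions shown share their class: either one, taken from left to right as drawn, is a Diels-Alder reaction of an azine with an alkene or allene.

In the nitro member and the ethyl member alike, the left-hand side holds the same six-membered azine ring, with C7, C6, N5, N11, C4 and N10 in that sequence around it, and an open-chain alkene with a double bond between C3 and C8 and a methyl group on C3. The right-hand side of each is a single bicyclic molecule: C6 and C4 are the bridgeheads, and three two-atom bridges link them, namely C7-N10, N5-N11 and C3-C8. Two bonds are new on the right-hand side: C6-C3 forms and C4-C8 forms. No bonded pair of atoms is parted. C3-C8 drops to a single bond, as do C7-C6, C6-N5, N11-C4 and C4-N10, while N5-N11 and C7-N10 each rise to a double bond. The one group that is changed stands on C8: a nitro group in the nitro member, an ethyl group in the ethyl member. On the left-hand side it sits on an alkene carbon; on the right-hand side it sits on the same atom, now a ring carbon bonded to C3 and C4. It is therefore attached directly to an atom whose bonds change.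

A difference of 1.0 kcal/mol or less is too close to call; above that, the lower reaction energy is the more negative or less positive one; the same structures, those optimised at B3LYP-D3(BJ)/def2-SVP, are used at both levels; both reaction energies are defined alike: the difference between the separate, relaxed molecules of the two sides, with the left-hand side subtracted; neither the kind of energy nor the medium changes: each number is an electronic reaction energy in the gas phase.

The reaction energies at B3LYP-D3(BJ)/def2-SVP are -12.6 kcal/mol (the nitro member) and -15.3 kcal/mol (the ethyl member): a difference of 2.7 kcal/mol, and the ethyl member lies lower.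

The nitro member's reaction energy at B3LYP-D3(BJ)/def2-TZVP amounts to -6.5 kcal/mol, the ethyl member's to -9.6 kcal/mol; the ethyl member's reaction energy is the lower of the two, by 3.1 kcal/mol.

Subtracting the nitro member's reaction energy from the ethyl member's gives the energy of a formal exchange: the ethyl member's reaction forwards, the nitro member's backwards.

The nitro member's reaction energy shifts by +6.1 kcal/mol between B3LYP-D3(BJ)/def2-SVP and B3LYP-D3(BJ)/def2-TZVP; the ethyl member's shifts by +5.7 kcal/mol; that takes the difference from -2.7 kcal/mol to -3.1 kcal/mol: a change of 0.4 kcal/mol.

The count for this class covers 319 pairs built from 277 reactions: a pair's difference changes by a median of 0.6 kcal/mol, against 5.9 kcal/mol for a reaction energy alone, both as sizes; in eight pairs out of ten the change is 1.2 kcal/mol or less; for the 233 pairs that can be ranked at B3LYP-D3(BJ)/def2-SVP, the ranking at B3LYP-D3(BJ)/def2-TZVP is the same in 206, reversed in none and too close to call in 27; this pair is one of the pairs counted for the class.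

For one more pair from the class, the difference at B3LYP-D3(BJ)/def2-TZVP can be put equal to the one at B3LYP-D3(BJ)/def2-SVP, a rule that is off by 1.2 kcal/mol or less eight times out of ten; of the 233 ranked pairs the ranking survives in 206; single reaction energies are shifted at least twice as much, 5.9 kcal/mol against 0.6 kcal/mol in the median; what is measured is the change of level, not the error of either level.

The rule, applied to this pair, misses by 0.4 kcal/mol, within the 1.2 kcal/mol allowed; the ethyl member stays the lower member, at B3LYP-D3(BJ)/def2-SVP and at B3LYP-D3(BJ)/def2-TZVP.

How often such an estimate holds was counted on some computed cases of the class; for further cases it may hold less often.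

With the geometries unchanged, a better level, ωB97M-V/def2-TZVP, gives reaction energies of -16.5 kcal/mol for the nitro member and -19.1 kcal/mol for the ethyl member.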